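Which molecules stand on each side of the step `COC(=O)[N-:4][N+:1](C)=[CH2:3].C[Se][CH:7]=[CH2:2]>>COC(=O)[N:4]1[N:1](C)[CH2:3][CH2:2][C@H:7]1[Se]C`, and which bonds between its labelled atoms are new or gone?

As drawn, a methoxycarbonyl group sits on N4 and a methyl group on N1, C3 is a methylene end, and in the other molecule a methylseleno group sits on C7, next to the methylene end C2. As drawn, from left to right, this step is a 1,3-dipolar cycloaddition of an azomethine imine to an alkene.

The dipole on the left is neutral overall and carries separated formal charges: N4 bears the negative charge and N1 the positive one, with N1 doubly bonded to C3 and singly bonded to N4. Its partner is a vinyl selenide, in which C7 and C2 are joined by a double bond and C7 carries one hydrogen. The product side holds one molecule, a saturated five-membered ring of N4, N1, C3, C2 and C7 in that order, with no formal charge on any atom. Two bonds are new: C3-C2 forms between the two methylene ends, and N4-C7 forms between the negatively charged nitrogen and the carbon bearing selenium. What is gone is one bond of each drawn double bond: N1-C3 drops to a single bond, and C2-C7 drops to a single bond. In the product, C7 is a stereocentre, drawn with one defined configuration.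

By reaction energy is meant the difference between the separate, relaxed molecules of the two sides; all energies are electronic energies in the gas phase; one set of geometries, optimised at B3LYP-D3(BJ)/def2-SVP, serves both levels. This step's reaction energy is -43.0 kcal/mol at B3LYP/def2-SVP and -52.3 kcal/mol at B3LYP-D3(BJ)/def2-SVP; the shift is -9.3 kcal/mol. In this class, with 238 steps counted, the shift has a median of -8.8 kcal/mol, eight of ten from -10.7 kcal/mol to -7.3 kcal/mol; among those counted, this step lies inside that span. On a further step of the class, take 8.8 kcal/mol off its reaction energy at B3LYP/def2-SVP to estimate the one at B3LYP-D3(BJ)/def2-SVP, usually to within 1.9 kcal/mol (how far the span above reaches from its median); that margin is on the change of level alone. This step by the rule: -43.0 kcal/mol less 8.8 kcal/mol comes to -51.8 kcal/mol, where B3LYP-D3(BJ)/def2-SVP gives -52.3 kcal/mol; the difference, 0.5 kcal/mol, is inside the margin.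

How often such an estimate holds was counted on some computed cases of the class; for further cases it may hold less often.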